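What lay before the forecaster in this case was the structures of reactant and product, the bonds that change, the level, the medium and the question. Nothing from the calculation lay before it: no energy, no length, no bond order and no charge. The step as drawn is `CCC[C:5](=[O:7])[C:6]1=[C:9]([CH3:4])CCCC1>>CCC/[C:5]([OH:7])=[C:6]1\CCCC[C:9]1=[CH2:4]`. The step drawn here, read from left to right, is a [1,5] sigmatropic shift of hydrogen from a methyl group, cis to the carbonyl group, to the oxygen of an enone or enal, giving a dienol.

The reactant holds a six-membered ring. C5 carries O7 and a propyl chain and is joined to the ring atom C6. C6 is doubly bonded to C9, and C9 carries the methyl carbon C4, which holds H4. On the way to the product, H4-C4 breaks and H4-O7 forms. C4-C9 rises to a double bond and C9-C6 drops to a single bond. C6-C5 rises to a double bond and C5-O7 drops to a single bond.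

The forecaster reasoned that a neutral uncatalysed shift would be costly because the hydrogen would have to travel a long distance while the cyclic array flattened. It thought that the oxygen end would ease this cost slightly relative to an all-carbon shift. The forecaster judged that these items would give a firm figure for the barrier. The forecaster argued that the step would give up a strong carbon-oxygen double bond and its conjugation for a weaker carbon-carbon pi bond and an oxygen-hydrogen bond. It concluded that the step would be uphill and that the transition state would therefore lie late. It expected H4-C4 to be stretched substantially at that point, and it expected H4-O7 to be fairly short already. The forecaster guessed a value for each of these two distances.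

The calculation can now be read against these expectations, item by item. The setting, unless another is named: electronic energy, ωB97M-V/def2-TZVP//B3LYP-D3(BJ)/def2-SVP, the gas phase, with a barrier measured from the reactant at its lowest located minimum. The ends of the path come first, with a reaction energy that comes to 10.2 kcal/mol in electronic energy between the reactant and the product, each at its lowest located minimum at ωB97M-V/def2-TZVP//B3LYP-D3(BJ)/def2-SVP in the gas phase. The medium is tested next: going from the gas phase to the SMD (solvation model based on density) continuum model of acetonitrile at B3LYP-D3(BJ)/def2-SVP, in electronic energy, moves the barrier, counted from the reactant at its lowest located minimum, by 0.9 kcal/mol: the two values count as about the same. Turning to the height of the saddle point, the barrier in electronic energy above the reactant at its lowest located minimum in the gas phase, always with the saddle point and the minima on both sides as optimised at B3LYP-D3(BJ)/def2-SVP, comes to 31.2 kcal/mol at B3LYP-D3(BJ)/def2-SVP, 34.4 kcal/mol at M06-2X/6-311+G(d,p), 33.4 kcal/mol at ωB97X-D/def2-SVP, 34.3 kcal/mol at ωB97X-D/def2-TZVP and 34.3 kcal/mol at ωB97M-V/def2-TZVP. The blind forecast of 38.0 kcal/mol for the barrier in electronic energy above the reactant at its lowest located minimum at ωB97M-V/def2-TZVP//B3LYP-D3(BJ)/def2-SVP in the gas phase lies 3.7 kcal/mol over the calculated value.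

The geometry of the saddle point is the next question. On the carbon side, the path opens with an H4-C4 distance of 1.09 Å at the reactant end of the path, and the saddle point has an H4-C4 distance of 1.40 Å at the transition state. The forecast of 1.40 Å for H4-C4 is exactly the calculated value and counts as a hit. On the oxygen side, the product end supplies an H4-O7 distance of 0.97 Å at the product end of the path, and the saddle point has an H4-O7 distance of 1.23 Å at the transition state. The forecast of 1.27 Å for H4-O7 is 0.04 Å longer than the calculated value and counts as a hit.

Lengths are one measure, and electronic structure is another. Charges are IAO charges and bond orders are Wiberg bond orders in the IAO basis, at B3LYP-D3(BJ)/def2-SVP. Charges come next: the calculation sets H4 with a charge of 0.16 e at the reactant end of the path beside H4 with a charge of 0.27 e at the transition state. Likewise it sets C4 with a charge of -0.39 e at the reactant end of the path beside C4 with a charge of -0.47 e at the transition state. For the two bonds to hydrogen, the saddle point has a bond order of 0.43 for H4-O7 and a bond order of 0.42 for H4-C4. Along the carbon frame it shows a bond order of 1.37 for C4-C9 and a bond order of 1.35 for C9-C6. Toward the oxygen it shows a bond order of 1.35 for C6-C5 and a bond order of 1.39 for C5-O7. H4-O7 stands at 52% of its change in bond order, and H4-C4 stands at 57% of its change in bond order. The two forming and breaking bonds have made 54% of their change in bond order on average, with a synchronicity of 0.96 at the transition state. H4-C4 and H4-O7 are about equally far along at the transition state, and the path has a single stage. On the position of the saddle point along the path: the blind forecast that the transition state would be late does not hold: this is a central transition state.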